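I look at the drawing: `c1coc(c1)-c1nc(-n2nccc2)[c:9]c(n1)N(C[CH:6]=[CH2:2])C(CN1CCN(CC1)C)=O>>n1n(-c2[c:9]3c(nc(-c4occc4)n2)N(C[CH:6][CH2:2]3)C(CN2CCN(C)CC2)=O)ccc1`. C9 is a bare ring carbon, with no hydrogen drawn on it. One neighbour of C9 carries the pyrazolyl group. The other neighbour carries the amide nitrogen. That nitrogen bears the allyl group, and the same nitrogen bears the acyl arm with the methylpiperazine. In the allyl group, C6 is the inner alkene carbon and C2 is the terminal methylene. The furyl group sits between the two ring nitrogens, away from C9.

What has to change? C2-C9 forms. C2-C6 becomes a single bond. In the product, C6 has one hydrogen and an open valence. I commit to that reading.

As drawn, the step is a six-membered ring closure by an aryl radical onto an allyl group.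

From these structures one would expect a very reactive radical at C9. The forecaster reasoned that the new sigma bond should release much energy. It expected a long forming bond at the transition state. The forecaster thought the electron-poor ring should lower the barrier slightly. The forecaster expected the rigid amide and the twisting of the tether to add to the barrier.

Now the alkene. The reactant has C2-C6 of length 1.32 Å at the reactant end. The saddle point shows C2-C6 of length 1.34 Å at the saddle, and I read a C2-C9 distance of 2.35 Å at the saddle point beside it. The guess of 2.32 Å for C2-C9 is 0.03 Å shorter than the calculated value. In the product I find a C2-C9 separation of 1.51 Å in the path's last minimum and a C2-C6 distance of 1.49 Å at the product end of the path.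

How high is the step? Counting starts at the minimum at the start of the path, in gas-phase electronic energy. Geometries and energies come from a neural network potential named OrbMol v2. The computation finds a barrier of 3.3 kcal/mol. The blind forecast of 7.0 kcal/mol for the barrier lies 3.7 kcal/mol over the calculated value. Last question: where does the step come out? I note a reaction energy of -39.4 kcal/mol, from the first minimum to the last. A single initial conformer underlies the barrier. The potential imitates ωB97M-V in def2-TZVPD.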